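`CS[C@H]1C[C@@:2]2(C)[N:9]=[N:4][C@@H:1]1[N:3]=[N:8]2`

Two bridgehead carbons, C1 and C2, are linked by three bridges: an azo unit made of N3 and N8, a second azo unit made of N4 and N9, and a two-carbon bridge. C2 carries a methyl group and C1 carries a hydrogen. In the two-carbon bridge, a methylene carbon stands next to C2, and the carbon next to C1 bears a methylthio group. The reaction as drawn is `CS[C@H]1C[C@@:2]2(C)[N:9]=[N:4][C@@H:1]1[N:3]=[N:8]2>>CS[C@H]1C[C:2](C)=[N:9][N:4]=[CH:1]1.[N:3]#[N:8]`.

As drawn, from left to right, this step is a retro-Diels-Alder loss of dinitrogen from the bicyclic adduct of an azine and an alkene.

The bonds C2-N8 and N3-C1 break, and N3 and N8 leave as dinitrogen. C2-N9 and C1-N4 each rise to a double bond, and N4-N9 drops to a single bond. The ring that remains has six atoms.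

The forecaster reasoned that two ordinary carbon-nitrogen single bonds would be traded for the conversion of a nitrogen-nitrogen double bond into a triple bond in free dinitrogen. It expected a further gain from the conjugated ring system of the product. It judged the methylthio and methyl groups to be spectators for this energy. The forecaster concluded that the step would be strongly downhill. The forecaster reasoned that the barrier would have to pay for partial breaking of both bridgehead bonds. It thought the azo group in the other bridge would stabilise radical-like character at C1 and C2. It expected the tertiary bridgehead C2 with its methyl group to ease bond breaking. The forecaster concluded that the barrier would lie below those of simple saturated bicyclic azo compounds.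

For the numbers, the level is ωB97M-V/def2-TZVP//B3LYP-D3(BJ)/def2-SVP in the gas phase and the energies are given in electronic energy, unless something else is named; a barrier is counted from the reactant at its lowest located minimum. The step has to pass an 11.2 kcal/mol barrier in electronic energy above the reactant at its lowest located minimum at ωB97M-V/def2-TZVP//B3LYP-D3(BJ)/def2-SVP in the gas phase. The blind forecast of 30.0 kcal/mol for the barrier in electronic energy above the reactant at its lowest located minimum at ωB97M-V/def2-TZVP//B3LYP-D3(BJ)/def2-SVP in the gas phase lies 18.8 kcal/mol over the calculated value.

Zero-point energy leaves a 9.5 kcal/mol barrier in electronic energy with zero-point energy above the reactant at its lowest located minimum at ωB97M-V/def2-TZVP//B3LYP-D3(BJ)/def2-SVP in the gas phase. The enthalpy of activation is the enthalpy difference between the saddle point and the reactant minimum. The calculation then has a 9.7 kcal/mol barrier in enthalpy above the reactant at its lowest located minimum at ωB97M-V/def2-TZVP//B3LYP-D3(BJ)/def2-SVP in the gas phase. The harmonic treatment yields a 9.2 kcal/mol barrier in free energy (harmonic, 1 atm) above the reactant at its lowest located minimum at ωB97M-V/def2-TZVP//B3LYP-D3(BJ)/def2-SVP in the gas phase, and the other standard state yields a 9.2 kcal/mol barrier in free energy (harmonic, 1 M) above the reactant at its lowest located minimum at ωB97M-V/def2-TZVP//B3LYP-D3(BJ)/def2-SVP in the gas phase. Treating the low modes after Grimme brings a 9.2 kcal/mol barrier in free energy (low modes after Grimme, 1 atm) above the reactant at its lowest located minimum at ωB97M-V/def2-TZVP//B3LYP-D3(BJ)/def2-SVP in the gas phase. Moving that treatment to the other standard state brings a 9.2 kcal/mol barrier in free energy (low modes after Grimme, 1 M) above the reactant at its lowest located minimum at ωB97M-V/def2-TZVP//B3LYP-D3(BJ)/def2-SVP in the gas phase.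

The functional can be changed on fixed structures: keeping the structures of the saddle point and of the minima on both sides as B3LYP-D3(BJ)/def2-SVP gave them, the barrier in electronic energy above the reactant at its lowest located minimum in the gas phase is 8.3 kcal/mol at B3LYP-D3(BJ)/def2-SVP, 10.0 kcal/mol at M06-2X/def2-TZVP, 11.6 kcal/mol at PBE0-D3(BJ)/def2-SVP, 11.5 kcal/mol at ωB97X-D/def2-TZVP and 11.2 kcal/mol at ωB97M-V/def2-TZVP. Set against the level of the structures, in electronic energy in the gas phase, the change from B3LYP-D3(BJ)/def2-SVP to M06-2X/def2-TZVP//B3LYP-D3(BJ)/def2-SVP raises the barrier, counted from the reactant at its lowest located minimum, by 1.7 kcal/mol. Next, in electronic energy in the gas phase, the change from B3LYP-D3(BJ)/def2-SVP to PBE0-D3(BJ)/def2-SVP//B3LYP-D3(BJ)/def2-SVP raises the barrier, counted from the reactant at its lowest located minimum, by 3.3 kcal/mol. Finally, in electronic energy in the gas phase, the change from B3LYP-D3(BJ)/def2-SVP to ωB97X-D/def2-TZVP//B3LYP-D3(BJ)/def2-SVP raises the barrier, counted from the reactant at its lowest located minimum, by 3.2 kcal/mol.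

The step shows a reaction energy in electronic energy between the minima at the two ends of the path at ωB97M-V/def2-TZVP//B3LYP-D3(BJ)/def2-SVP in the gas phase that comes to -38.9 kcal/mol. The path also has a reaction energy in electronic energy between the minima at the two ends of the path at B3LYP-D3(BJ)/def2-SVP in the gas phase that comes to -37.1 kcal/mol. The products have a reaction energy in electronic energy between the separate, relaxed molecules of the two sides at ωB97M-V/def2-TZVP//B3LYP-D3(BJ)/def2-SVP in the gas phase that comes to -37.3 kcal/mol. The blind forecast of -40.0 kcal/mol for the reaction energy in electronic energy between the separate, relaxed molecules of the two sides at ωB97M-V/def2-TZVP//B3LYP-D3(BJ)/def2-SVP in the gas phase lies 2.7 kcal/mol under the calculated value.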